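Which bonds change in this step, and what barrier does it have?

Start with what is drawn, the groups on and next to the reacting atoms: `C[CH:2]([CH:3]=O)/[C:5](N)=[CH:7]/O>>C[CH:2]1[CH:7](O)[C:5]1(N)[CH:3]=O`. Its class: steps of two public data sets, computed anew, in which bonds between the same elements form, break and change their order in the same pattern.

Take the left side atom by atom. C2 is a saturated carbon. It carries a methyl group and one hydrogen, and its two remaining neighbours are the formyl carbon C3 and the alkene carbon C5. C3 carries one hydrogen and a doubly bonded oxygen. C5 bears an amino group and is doubly bonded to C7. C7 bears a hydroxyl group and one hydrogen. The reactant is therefore an open chain: a carbon-carbon double bond with an amino group at one end and a hydroxyl group at the other, and a formyl group on the saturated carbon next to it.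

Now read across the arrow, one bond at a time. Two bonds form and one breaks. C2-C3 breaks, and the formyl group leaves C2. C5-C3 forms, and the formyl group is now attached to C5. C2-C7 forms as a new bond. C5-C7 drops to a single bond. C2 and C5 are joined in the reactant and remain joined.

In the calculation, the reacting atoms at the saddle point form a ring of four atoms.

What is new in the product is a three-membered carbon ring made of C2, C5 and C7. C2 bears the methyl group and one hydrogen, C5 bears the amino and formyl groups, and C7 bears the hydroxyl group and one hydrogen.

Counted from the minimum at the reactant end of the path: electronic energies, gas phase, geometries from B3LYP-D3(BJ)/def2-SVP throughout. From B3LYP/def2-SVP to B3LYP-D3(BJ)/def2-SVP this step's barrier goes from 62.6 kcal/mol to 62.7 kcal/mol: by +0.1 kcal/mol. Its class, 256 steps computed alike, has a median of -0.5 kcal/mol for that change, with eight of ten from -1.8 kcal/mol to +0.2 kcal/mol: this step lies inside that span. Between B3LYP/def2-SVP and B3LYP-D3(BJ)/def2-SVP the class's median move is small, -0.5 kcal/mol: on a next step of this class computed alike it is the allowance that counts: 1.3 kcal/mol around the barrier at B3LYP/def2-SVP with the median added, as in eight of ten or more of these steps. This step's own sum, 62.1 kcal/mol, misses its barrier at B3LYP-D3(BJ)/def2-SVP by 0.6 kcal/mol: within the allowance; without the median added the miss is 0.1 kcal/mol; this step is one of the 256 steps counted.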